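The bonds to be made and broken are read from the labels of this reaction: `O=C(C(F)(F)F)[C@:1]1(C(F)(F)F)[CH2:4][C:2](=O)[O:3]1>>O=[C:2]=[O:3].O=C(C(F)(F)F)[C:1](C(F)(F)F)=[CH2:4]`.

As drawn, from left to right, this step is a loss of carbon dioxide from a beta-lactone ([2+2] cycloreversion to an alkene).

What does the reactant hold? Its ring has four atoms, running C1, C4, C2, O3 and back to C1. C2 is the carbonyl carbon of the lactone and carries a second oxygen outside the ring. O3 is the ring oxygen, joined to both C2 and C1. C4 is a methylene group between C1 and C2.

What sits at C1 beyond the ring? C1 is a stereocentre with four bonds to non-hydrogen atoms: O3, C4, a trifluoromethyl group and a trifluoroacetyl group. The trifluoroacetyl group is joined to C1 through its ketone carbon. None of the bonds inside these two groups changes, and the bonds that join them to C1 stay in place.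

Which bonds are lost? Two bonds break, C4-C2 and C1-O3. These two share no atom: they lie on opposite sides of the ring, and cutting both divides the ring into two fragments. No bond forms between atoms that were apart in the reactant.

What is new in the products? C4-C1 rises to a double bond, and O3-C2 rises to a double bond. C2 now bears two doubly bound oxygens, as carbon dioxide. In the alkene, C4 is a methylene end, and C1 keeps its trifluoromethyl and trifluoroacetyl groups and is a stereocentre no more.

The geometries come from B3LYP-D3(BJ)/def2-SVP; the barriers, electronic energies in the gas phase, count from the reactant at its lowest located minimum. This step's barrier is 50.3 kcal/mol at M06-2X/def2-TZVP and 49.2 kcal/mol at ωB97M-V/def2-TZVP: it moves by -1.1 kcal/mol. Of its class 167 steps are computed alike: for them that move has a median of -0.6 kcal/mol, and eight of ten lie between -1.2 kcal/mol and 0.0 kcal/mol: this step lies inside that span. In eight of ten or more of these steps the class's median, added to the barrier at M06-2X/def2-TZVP, gave the barrier at ωB97M-V/def2-TZVP to within 0.6 kcal/mol: on a next step of the class computed alike allow for that much. For this step the sum is 49.7 kcal/mol and the barrier at ωB97M-V/def2-TZVP 49.2 kcal/mol: 0.5 kcal/mol apart, within the allowance; without the median added the miss is 1.1 kcal/mol; this step is one of the 167 steps counted.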